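`C1CC1[C:1]#[N+:2][O-:5].C[C:6](C)=[N:4]C(F)(F)F`

Both reactions start from the same partner, `C[C:6](C)=[N:4]C(F)(F)F`, with its N4-C6 double bond and a trifluoromethyl group on N4. Both join it to a chain of three atoms, C1, N2 and O5. For the cyclopropyl member the step is drawn as `C1CC1[C:1]#[N+:2][O-:5].C[C:6](C)=[N:4]C(F)(F)F>>C[C:6]1(C)[O:5][N:2]=[C:1](C2CC2)[N:4]1C(F)(F)F`. Two bonds form, C1-N4 and O5-C6, and the ring that closes has five atoms: C1, N2, O5, C6 and N4. In the same step N4-C6 drops to a single bond and C1-N2 drops to a double bond.

One thing differs: the group on C1. It is a cyclopropyl ring in `[O-:5][N+:2]#[C:1]C1CC1` and a cyano group in `N#C[C:1]#[N+:2][O-:5]`. The cyano member ends in `C[C:6]1(C)[O:5][N:2]=[C:1](C#N)[N:4]1C(F)(F)F`. C1 gains a bond in the step, and the varied group sits directly on it. What does the swap do to the barrier? Does its reach stop at C1-N4, or does it extend to O5-C6 at the other end of the chain?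

The barrier comes first. Here the level is ωB97M-V/def2-TZVP//B3LYP-D3(BJ)/def2-SVP in the gas phase, energies are told in electronic energy and a barrier is measured from the separated molecules, save where something else is named. In the calculation, from the cyclopropyl member to the cyano member the barrier in electronic energy above the separated molecules at ωB97M-V/def2-TZVP//B3LYP-D3(BJ)/def2-SVP in the gas phase goes up by 4.1 kcal/mol, from 8.3 kcal/mol to 12.4 kcal/mol.

What differs at the transition state? The bond orders are of Wiberg's kind, in the IAO basis and the charges are IAO charges, at B3LYP-D3(BJ)/def2-SVP. The transition state is early in both members.

The varied group stands on C1. The bond to ask about next is C1-N4, and with it the carbon at the far end of the partner's double bond. The two members are about the same in the share of its change in bond order that C1-N4 has made and the charge on C6, all at the transition state.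

How far has O5-C6 come, at the other end of the chain? The share of its change in bond order that O5-C6 has made at the transition state of the cyano member, 18%, is smaller than that at the transition state of the cyclopropyl member, 29%. Setting the two new bonds of one member side by side, O5-C6 and C1-N4 are about equally far along at the transition state of the cyclopropyl member.

Charge comes next, starting at the atom that bears the group. The charge on C1 at the transition state of the cyano member, 0.04 e, is more negative than that at the transition state of the cyclopropyl member, 0.11 e. Then the two atoms that receive the new bonds' partners: the charge on O5 at the transition state of the cyclopropyl member, -0.36 e, is more negative than that at the transition state of the cyano member, -0.33 e, and the charge on N4 at the transition state of the cyclopropyl member, -0.36 e, is more negative than that at the transition state of the cyano member, -0.29 e.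

Where does each step end, once the ring has closed? The reaction energy in electronic energy between the separate, relaxed molecules of the two sides at ωB97M-V/def2-TZVP//B3LYP-D3(BJ)/def2-SVP in the gas phase for the cyclopropyl member, -45.3 kcal/mol, is lower than that for the cyano member, -42.0 kcal/mol. Read at the level of the geometries alone, the barrier in electronic energy above the separated molecules at B3LYP-D3(BJ)/def2-SVP in the gas phase for the cyano member, 9.1 kcal/mol, is higher than that for the cyclopropyl member, 4.3 kcal/mol.

Does the share of change at O5-C6 go along with the barrier in this pair?

In this pair the lower barrier in electronic energy above the separated molecules at ωB97M-V/def2-TZVP//B3LYP-D3(BJ)/def2-SVP in the gas phase goes with the larger share of its change in bond order that O5-C6 has made at the transition state.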